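`CC(C)(C)c1nnc(-c2c(C3CC3)[n:8](-[c:7]3ccc(Cl)cc3)[c:1](-[c:2]3[c:3]([Cl:5])cc(Cl)c[cH:4]3)[n:6]2)s1`
`Clc1cc(Cl)[c:12]([Cl:15])[c:9](-[c:14]2[n:11]nc3sc(-c4ccncc4Br)n[n:13]32)[cH:10]1`
`NC(=O)Cc1c(C(=O)N2CCC(c3ccccc3F)CC2)[n:21][n:22](-[c:23]2[c:16](Cl)ccc[cH:20]2)[c:18]1-[c:17]1ccc(Cl)cc1`

A: Start with C2-C1, the bond from an imidazole carbon to a dichlorophenyl ring in compound P: `CC(C)(C)c1nnc(-c2c(C3CC3)[n:8](-[c:7]3ccc(Cl)cc3)[c:1](-[c:2]3[c:3]([Cl:5])cc(Cl)c[cH:4]3)[n:6]2)s1`.
B: That imidazole also carries a cyclopropyl group and a thiadiazole ring capped by a tert-butyl group, and the second chlorine of the phenyl ring sits across from C2. The chlorophenyl ring on N8 has its chlorine across from C7, and the two aryl rings sit side by side on C1 and N8. Next to the axis of compound P, C4 bears a hydrogen, C3 bears a chlorine, N6 is bare and N8 bears an aryl ring.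
A: Next comes C9-C14 in compound Q, which ties a trichlorophenyl ring to a triazole carbon: `Clc1cc(Cl)[c:12]([Cl:15])[c:9](-[c:14]2[n:11]nc3sc(-c4ccncc4Br)n[n:13]32)[cH:10]1`.
B: The triazole shares an edge with a thiadiazole ring, and that ring holds a pyridine with a bromine on it. The remaining chlorines of the phenyl ring stand on either side of its far hydrogen. Next to the axis of compound Q, C10 bears a hydrogen, C12 bears a chlorine, N11 is bare and N13 belongs to a fused ring.
A: Then N22-C23 in compound R, where a pyrazole nitrogen meets a chlorophenyl ring: `NC(=O)Cc1c(C(=O)N2CCC(c3ccccc3F)CC2)[n:21][n:22](-[c:23]2[c:16](Cl)ccc[cH:20]2)[c:18]1-[c:17]1ccc(Cl)cc1`.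
B: Around that pyrazole sit an amide arm on a methylene group and a carbonyl leading to a piperidine nitrogen; the piperidine holds a fluorophenyl ring at its far end. The aryl ring on C18 holds a chlorine across from C17. Of the four atoms beside the axis of compound R, C18 bears an aryl ring, N21 is bare, C16 bears a chlorine and C20 bears a hydrogen.
A: Each shows a turn about the single bond between two aromatic rings, through the point where they lie in one plane. More than the nearest groups differs between them. In each case one way over the top was computed, and others may exist. How do the barriers rank?
B: Energies are electronic, for the gas phase, and a barrier counts from the starting minimum. OrbMol v2, a neural network potential taught on ωB97M-V/def2-TZVPD results, gave the structures and energies; each barrier comes from one starting conformer only. Take them in turn.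
A: Compound P first.
B: The path crosses a saddle point 7.0 kcal/mol above the start for compound P. 0.0 kcal/mol parts the two ends of compound P, which count as level. At the saddle point C3 of compound P faces N6 and C4 faces N8. At the saddle point Cl5···N6 of compound P is down to 2.87 Å. The angle between the two ring planes of compound P moves from about 80° through 0° at the saddle point to about 80°. The motion takes a turn about N8-C7 of compound P with it.
A: And compound Q?
B: The turn needs a barrier of 1.9 kcal/mol for compound Q. 0.0 kcal/mol parts the two ends of compound Q, which count as level. At the saddle point C12 of compound Q faces N11 and C10 faces N13. Cl15···N11 of compound Q at 2.91 Å is the closest contact on its side at the saddle point. At the saddle point the twist of one ring against the other of compound Q comes to 0°; it is about 50° at the start and about 50° at the end.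
A: And compound R, with its extra aryl ring on C18?
B: Last comes a climb of 12.8 kcal/mol to the saddle point for compound R. The end of compound R lies 3.1 kcal/mol above the start. In the flat form of compound R C18 lines up with C20, and N21 with C16. The nearest approach on that side of compound R is C17···H20 at 2.19 Å. The twist about N22-C23 of compound R reads 4° at the saddle point, against about 65° at the start and about 75° at the end. The group joined through C18-C17 of compound R turns along with it.
A: Line them up for me.
B: From the lowest barrier to the highest the order is compound Q, compound P, compound R.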